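The structures come first: `O=[C:3]=[C:5](Cl)Cl.CN(C)C(=O)[C:1]#[CH:7]>>CN(C)C(=O)[C:1]1=[CH:7][C:3](=O)[C:5]1(Cl)Cl`. Which groups sit on the reacting atoms? C5 carries two chlorine atoms and is doubly bonded to C3, and C3 carries the oxygen atom through a second double bond. C1 carries the dimethylamide group, attached through its carbonyl carbon, and C7, at the other end of the triple bond, carries a hydrogen atom. Two new bonds are drawn, C5-C1 and C3-C7. C5-C3 drops to a single bond. C7-C1 is drawn triple on the left and double on the right. The step drawn here, read from left to right, is a [2+2] cycloaddition of a ketene with an alkyne to a cyclobutenone.

A sceptic hears the words "the barrier" and has questions at once. Which kind of energy is meant? From which zero is it counted? How far does the number move when either choice is changed?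

A figure means nothing until its convention is named, so the convention comes now. The level is ωB97M-V/def2-TZVP//B3LYP-D3(BJ)/def2-SVP in the gas phase, the energies are given in electronic energy and a barrier is counted from the separated molecules, unless something else is named. For this saddle point the calculation finds a barrier that comes to 16.2 kcal/mol in electronic energy above the separated molecules at ωB97M-V/def2-TZVP//B3LYP-D3(BJ)/def2-SVP in the gas phase.

That figure describes motionless nuclei, so the next thing to ask about is vibration at its lowest level. Next comes a barrier that comes to 16.5 kcal/mol in electronic energy with zero-point energy above the separated molecules at ωB97M-V/def2-TZVP//B3LYP-D3(BJ)/def2-SVP in the gas phase.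

The enthalpy of activation is the difference in heat content between the transition state and the reactants, with the thermal energy of each counted in. For this step the computed value is a barrier that comes to 16.2 kcal/mol in enthalpy above the separated molecules at ωB97M-V/def2-TZVP//B3LYP-D3(BJ)/def2-SVP in the gas phase.

What happens when the count moves on to free energy? Taken with harmonic vibrations, the saddle point stands at a barrier that comes to 28.5 kcal/mol in free energy (harmonic, 1 atm) above the separated molecules at ωB97M-V/def2-TZVP//B3LYP-D3(BJ)/def2-SVP in the gas phase. What, then, does the treatment of the low modes do? The answer is a barrier that comes to 29.8 kcal/mol in free energy (low modes after Grimme, 1 atm) above the separated molecules at ωB97M-V/def2-TZVP//B3LYP-D3(BJ)/def2-SVP in the gas phase. The standard state is still open. The harmonic count now arrives at a barrier that comes to 26.6 kcal/mol in free energy (harmonic, 1 M) above the separated molecules at ωB97M-V/def2-TZVP//B3LYP-D3(BJ)/def2-SVP in the gas phase. With the low modes treated as well, the figure is a barrier that comes to 27.9 kcal/mol in free energy (low modes after Grimme, 1 M) above the separated molecules at ωB97M-V/def2-TZVP//B3LYP-D3(BJ)/def2-SVP in the gas phase.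

The zero is the other choice, and the two partners can also meet as a complex. Counted from there, the saddle point has a barrier that comes to 21.5 kcal/mol in electronic energy above the complex of the two partners at ωB97M-V/def2-TZVP//B3LYP-D3(BJ)/def2-SVP in the gas phase. In the matching free energy it has a barrier that comes to 23.3 kcal/mol in free energy (harmonic, 1 M) above the complex of the two partners at ωB97M-V/def2-TZVP//B3LYP-D3(BJ)/def2-SVP in the gas phase.

How far apart do the two zeros lie for the smaller basis? Counted from the complex of the two partners the barrier in electronic energy at B3LYP-D3(BJ)/def2-SVP in the gas phase is 8.3 kcal/mol higher than counted from the separated molecules. One caution: in a basis of this size each partner borrows the other's basis functions once the two are close, which lowers the complex and the transition state by a few kcal/mol against the separated molecules (basis-set superposition).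

Where does the step lead? The step has a reaction energy of -48.5 kcal/mol in electronic energy between the minima at the two ends of the path at B3LYP-D3(BJ)/def2-SVP in the gas phase. The calculation ends on a reaction energy of -48.6 kcal/mol in electronic energy between the minima at the two ends of the path at ωB97M-V/def2-TZVP//B3LYP-D3(BJ)/def2-SVP in the gas phase.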